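`CC(C[CH:1](C)C)[C:7](O)=[O:9]`

Which bonds have to be made and broken, among the named atoms C1, C7, O9 and H1, in `CC(C[CH:1](C)C)[C:7](O)=[O:9]>>CC1C[C:1](C)(C)[C:7]1(O)[OH:9]`? A carbon-carbon bond forms, a hydrogen-oxygen bond forms, a carbon-hydrogen bond breaks and a carbon-oxygen double bond becomes a single bond: this pattern the step shares with the other members of its class, steps that start from one molecule, all from two public data sets, all recomputed at one level. The sorting looks at the changing bonds and at which of them share an atom, at nothing beyond in the molecule; the members hold up to 10 non-hydrogen atoms.

What does the starting molecule carry at these atoms? It is a branched carboxylic acid. C7 is the acid carbon: it carries a hydroxyl group, the double bond to O9 and a bond to a carbon that bears a methyl group. That carbon is joined through a methylene group to C1. C1 carries two methyl groups and H1.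

Which bonds change? C1-C7 forms between two carbon atoms that are separated by two others in the chain. C1-H1 breaks and O9-H1 forms. C7-O9 drops to a single bond. At the saddle point the reacting atoms C1, C7, O9 and H1 form a ring of four atoms.

What is new in the product? In `CC1C[C:1](C)(C)[C:7]1(O)[OH:9]`, C1-C7 closes a ring of four carbon atoms. C1 is now a ring carbon with two methyl groups, and C7 is a ring carbon with two hydroxyl groups, one of them made up of O9 and H1.

One level throughout, B3LYP-D3(BJ)/def2-SVP, gas phase, geometries and harmonic frequencies included; in this class one molecule passes through the saddle point; each barrier is taken from the minimum at the reactant end of the path. The energy that vibrations keep at absolute zero, the zero-point energy, differs between starting point and saddle point: that difference is added to the electronic barrier. This step has an electronic barrier of 91.5 kcal/mol; with zero-point energy it stands at 86.9 kcal/mol: a correction of -4.6 kcal/mol. 96 of this class's steps give a median correction of -3.5 kcal/mol; their middle four fifths span -4.5 kcal/mol to -2.6 kcal/mol; the step told here lies under that range. With only the electronic barrier of a further step in hand: take off 3.5 kcal/mol, keep 1.0 kcal/mol as margin; at least four of five counted steps lay inside. Here: 88.0 kcal/mol with the median correction, 86.9 kcal/mol by the calculation: 1.1 kcal/mol apart, outside the margin.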